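Faced with `[C@H]1(O)[C@H](Oc2ccc(C(c3ccc(OC[C:8]#[CH:5])cc3)=O)cc2)O[C@H](CO)[C@H]([C@@H]1O)O.[N:2](=[N+:6]=[N-:4])C1CCCCC1>>O1[C@H]([C@@H]([C@@H](O)[C@H](O)[C@H]1CO)O)Oc1ccc(cc1)C(c1ccc(OC[c:8]2[cH:5][n:4][n:6][n:2]2C2CCCCC2)cc1)=O`, the forecaster thought the alkyne unactivated. The forecaster saw the structures, the bonds that change, the method and what was asked, but no number. This is a cycloaddition of an azide to a terminal alkyne that gives the 1,5-triazole. Two bonds form, C5-N4 and C8-N2. C8 carries the methylene group that links the alkyne to the ether oxygen, and C5 carries a hydrogen. N2 carries the cyclohexyl ring, and N4 is the terminal nitrogen of the azide.

The forecaster reasoned that a methylene group would insulate the ether oxygen from the alkyne. It thought the sugar and the benzophenone unit too remote to matter. The barrier should then be mainly the cost of bending the azide and the alkyne, with little help from orbital polarisation. The forecaster judged that placing the cyclohexyl ring and the alkyne substituent on neighbouring ring atoms would add a bit more to that cost.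

The forecaster reasoned that a strongly exothermic step would have an early transition state with both forming bonds long. It expected those two bonds to differ in length. The forecaster reasoned that the terminal N4 would meet C5 with nothing in the way, so C5-N4 should be the shorter of the two. It thought C8-N2 would be the longer, because the cyclohexyl ring on N2 and the methylene group on C8 should get in each other's way.

Now to the calculation. The geometries and energies rest on the neural network potential OrbMol v2. The potential imitates ωB97M-V/def2-TZVPD. A small network trained on like steps at the potential's target DFT level corrected geometries and energies alike. The zero is the complex of the two partners, in gas-phase electronic energy. The whole step carries a -67.6 kcal/mol reaction energy, between the two end minima. And how high is the climb? The computation finds a 25.5 kcal/mol barrier. The blind forecast of 23.0 kcal/mol for the barrier proved 2.5 kcal/mol too low. The start is one located arrangement of the partners, in one conformer, which need not be the lowest.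

The next question is what the saddle point looks like. GFN2-xTB provided both the charges and the Wiberg bond orders. The carbon-carbon bond of the alkyne shows a C5-C8 bond order of 2.56 at the saddle. Within the azide, the computed structure has an N2-N6 bond order of 1.49 and an N6-N4 bond order of 2.03. The two forming bonds show a C5-N4 bond order of 0.32 and a C8-N2 bond order of 0.25.

For reference, the product has a C5-N4 length of 1.35 Å in the path's last minimum and C8-N2 measuring 1.36 Å at the path's end. Turning to the saddle point itself, the optimised structure shows C5-N4 of length 2.06 Å at the transition state. The forecast of 2.10 Å for C5-N4 proved 0.04 Å too long. The other forming bond appears with C8-N2 of length 2.17 Å at the transition state. The forecast of 2.25 Å for C8-N2 turned out 0.08 Å too long.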